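Read the groups off the drawing: `[N-:4]=[N+:7]=[O:3].C[Si](C)(C)[C:9]#[CH:6]>>C[Si](C)(C)[c:9]1[o:3][n:7][n:4][cH:6]1`. As drawn, from left to right, this step is a 1,3-dipolar cycloaddition of nitrous oxide to an alkyne. C9 of the alkyne bears a trimethylsilyl group and C6 bears one hydrogen, with a triple bond between them. Nitrous oxide is an open chain of three atoms: N7 in the middle carries the formal positive charge, N4 at one end carries the formal negative charge, and O3 at the other end is uncharged. Two bonds form: O3-C9 puts the oxygen on the silicon-bearing carbon, and N4-C6 puts the end nitrogen on the carbon with the hydrogen. O3-N7 drops to a single bond. C9-C6, triple in the alkyne, is a bond of the product's five-membered ring of O3, N7, N4, C6 and C9. A solvent model enters by single points alone, on the geometries optimised in the gas phase; barriers are told in electronic energy, at B3LYP-D3(BJ)/def2-SVP; a barrier is counted from the separated molecules. This step has a barrier of 20.6 kcal/mol in the gas phase and one of 22.6 kcal/mol in a conductor-like polarizable continuum model of acetonitrile, and the shift is +2.0 kcal/mol. In the class as counted, 119 steps, the shifts centre on a median of +1.8 kcal/mol, with eight of ten inside +1.4 kcal/mol to +2.3 kcal/mol; this step is one of the counted; it lies within that span. When a further step of the class is taken up, to get the barrier in the conductor-like model of acetonitrile, add 1.8 kcal/mol to the one in the gas phase, the margin being 0.5 kcal/mol, the farthest that the span runs from its median; the margin takes up the spread of the shift: how near a continuum model comes to a real solvent is another matter. Taking this step as the case, 20.6 kcal/mol plus 1.8 kcal/mol is 22.4 kcal/mol, and the calculation in the conductor-like model of acetonitrile has 22.6 kcal/mol, a distance of 0.2 kcal/mol, inside the margin; had nothing been added, 2.0 kcal/mol would lie between the two.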